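Let us begin with what stands on the board. Here is the methoxy member, `CO[c:7]1[cH:4][cH:8]oc(=O)[cH:5]1.CO[C:2]#[C:1]C>>CO[C:7]1=[CH:4][C@@H:8]2OC(=O)[C@H:5]1[C:1](C)=[C:2]2OC`, and here is the trifluoromethyl member, `O=c1o[cH:8][cH:4][c:7](C(F)(F)F)[cH:5]1.CO[C:2]#[C:1]C>>CO[C:2]1=[C:1](C)[C@@H:5]2C(=O)O[C@H:8]1[CH:4]=[C:7]2C(F)(F)F`. In both we have the same alkyne, `C[C:1]#[C:2]OC`, with a methyl group on C1 and a methoxy group on C2. In both rings C5 stands between C7 and the carbonyl carbon, and C8 carries the ring oxygen. Two bonds form, C5-C1 and C8-C2. Across the ring, C7-C4 rises to a double bond, while C5-C7 and C4-C8 drop to single bonds; in the alkyne, C1-C2 drops from a triple to a double bond. The one thing we change is the group on C7. That carbon gains no new bond; it sits right next to C5, and C4 stands between it and C8.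

What would one make of this from the structures alone? The forecaster judged the alkyne an electron-rich partner and the ring an electron-poor diene. It reasoned that a trifluoromethyl group on C7 would strengthen that character and make the termini better electrophiles. It expected a methoxy group on C7 to donate into the ring and to blunt that electrophilicity. The forecaster concluded that the trifluoromethyl member would have the lower barrier. It reasoned that the two groups would pull in opposite directions on one carbon, and that the gap should be clear.

Unless something else is named, an energy here is an electronic energy at ωB97M-V/def2-TZVP on geometries from B3LYP-D3(BJ)/def2-SVP in the gas phase, and a barrier is counted from the separated molecules. The blind forecast that the trifluoromethyl member would have the lower barrier holds: the barrier in electronic energy above the separated molecules at ωB97M-V/def2-TZVP//B3LYP-D3(BJ)/def2-SVP in the gas phase for the trifluoromethyl member, 20.0 kcal/mol, is lower than that for the methoxy member, 26.4 kcal/mol. For the size of the gap, the blind forecast of 5.0 kcal/mol for the gap by which the trifluoromethyl member would lie below the other, both barriers taken in electronic energy above the separated molecules at ωB97M-V/def2-TZVP//B3LYP-D3(BJ)/def2-SVP in the gas phase, came out 1.4 kcal/mol too small, which counts as a hit. Read from the methoxy side, the barrier in electronic energy above the separated molecules at ωB97M-V/def2-TZVP//B3LYP-D3(BJ)/def2-SVP in the gas phase of the methoxy member lies 6.4 kcal/mol above that of the trifluoromethyl member. In a second set of energies, the barrier in electronic energy above the separated molecules at B3LYP-D3(BJ)/def2-SVP in the gas phase for the trifluoromethyl member, 16.2 kcal/mol, is lower than that for the methoxy member, 22.0 kcal/mol.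

Now we go to the two saddle points and take the bonds in turn. By bond order is meant the Wiberg bond order in the IAO basis, by charge the IAO charge, at B3LYP-D3(BJ)/def2-SVP. The change sits next to C5. The bond to ask about next is C5-C1. C5-C1 at the transition state of the methoxy member, 2.56 Å, is longer than that bond at the transition state of the trifluoromethyl member, 2.42 Å. At the other end of the ring, C8-C2 at the transition state of the methoxy member, 1.97 Å, is shorter than that bond at the transition state of the trifluoromethyl member, 2.12 Å. Now we stay inside each member and set its two new bonds side by side. At the transition state of the methoxy member, C8-C2 is further along than C5-C1. C8-C2 at the transition state of the trifluoromethyl member, 2.12 Å, is shorter than C5-C1, 2.42 Å. The transition state is early in both members.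

We turn to the charges, beginning at the carbon beside the change. The charge on C5 at the transition state of the methoxy member, -0.27 e, is more negative than that at the transition state of the trifluoromethyl member, -0.18 e. On the remaining reacting carbons, the two members are about the same in the charge on C8, the charge on C1 and the charge on C2, all at the transition state. Where does the step end? The reaction energy in electronic energy between the separate, relaxed molecules of the two sides at ωB97M-V/def2-TZVP//B3LYP-D3(BJ)/def2-SVP in the gas phase for the methoxy member, -42.6 kcal/mol, is higher than that for the trifluoromethyl member, -47.8 kcal/mol.

Now we return to the bond beside the change. Does the C5-C1 distance at the transition state go along with the barrier in this pair?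

In this pair the lower barrier in electronic energy above the separated molecules at ωB97M-V/def2-TZVP//B3LYP-D3(BJ)/def2-SVP in the gas phase goes with the shorter C5-C1 distance at the transition state.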